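`C/[CH:5]=[CH:2]/[CH:8]=[CH2:6].O=C(C(F)(F)F)[CH:9]=[CH2:7]`

The forecaster thought first of a ring closure in a single sweep, with the two ends of a four-carbon chain meeting the two carbons of a double bond. As drawn, C5-C7 forms and C6-C9 forms, and the product is a six-membered ring. C5 carries a methyl group, C6 is a plain methylene end, C9 carries the trifluoromethyl ketone, and C7 is the other methylene end.

The forecaster reasoned that the ketone with its trifluoromethyl group would pull electrons out of the double bond and leave C7 as the carbon most ready to accept them. It reasoned that this pull should outweigh everything else, so that the bond to C7 should be the tighter of the two new contacts at the top of the climb. The bond to C9 was expected to trail and to stay the more stretched one. The forecaster thought that the methyl group on C5 would keep the tighter contact from closing up very much, so that the difference between the two should stay moderate. On the energy, the forecaster argued that such a pairing should cost little in electronic terms. It reasoned that tying two free molecules into one rigid arrangement would add a large further cost to the free energy, and the guessed barrier was built from those two parts. The forecaster judged that the top of the climb should come early, since it expected the formation of the new bonds to release much energy.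

Now to the computed result. For the naming, partner A is `[CH2:6]=[CH:8]/[CH:2]=[CH:5]/C`, which bears C2, C5, C6 and C8, and partner B is `[CH2:7]=[CH:9]C(=O)C(F)(F)F`, which bears C7 and C9. At the saddle point the reacting atoms make a ring of six, in the endo arrangement, with the enone s-cis. The optimised structure has C5-C7 at 2.04 Å at the transition state. On that contact, the forecast of 2.20 Å for C5-C7 is 0.16 Å longer than the calculated value. The other new bond appears as C6-C9 at 2.56 Å. The forecast of 2.40 Å for C6-C9 is 0.16 Å shorter than the calculated value.

How far along are the two bonds at that point? A word on the yardstick comes before the answer: the bond orders are of Wiberg's kind, in the IAO basis, at B3LYP-D3(BJ)/def2-SVP. By that count C5-C7 has made 47% of its change in bond order at the transition state, and C6-C9 has made 20% of its change in bond order. Over the pair, the two forming bonds have made 34% of their change in bond order on average. As to where the saddle point lies along the way, the blind forecast that the transition state would be early holds: this is an early transition state.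

That leaves the height of the climb, and its bookkeeping needs stating once: barriers are counted from the separated molecules; unless something else is named they are given in free energy (harmonic, 1 atm), in the gas phase, at ωB97M-V/def2-TZVP//B3LYP-D3(BJ)/def2-SVP. A look at the cost of bending the two molecules into shape comes before the headline figure: the 19.4 kcal/mol of electronic energy to distort partner A, the 11.3 kcal/mol of electronic energy to distort partner B and the electronic interaction energy of -25.1 kcal/mol between them add up to the barrier of 5.6 kcal/mol in electronic energy above the separated molecules at B3LYP-D3(BJ)/def2-SVP in the gas phase. The calculation then arrives at a barrier in free energy (harmonic, 1 atm) above the separated molecules at ωB97M-V/def2-TZVP//B3LYP-D3(BJ)/def2-SVP in the gas phase that comes to 28.5 kcal/mol. Against that figure, the blind forecast of 23.0 kcal/mol for the barrier in free energy (harmonic, 1 atm) above the separated molecules at ωB97M-V/def2-TZVP//B3LYP-D3(BJ)/def2-SVP in the gas phase lies 5.5 kcal/mol under the calculated value.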